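Which bonds have to be made and which broken, named by their atom labels, in `C[S@@:2]([S:9][CH3:1])=[O:7]>>[CH2:1]=[S:9].C[S:2][OH:7]`?

As drawn, from left to right, this step is a syn elimination of a thiosulfinate over five centres, giving a thiocarbonyl compound and a sulfenic acid.

One bond has to be made, H1-O7, and two have to be broken, H1-C1 and S9-S2. The left side is the single molecule `[CH3:1][S:9][S@:2](C)=[O:7]`, a thiosulfinate. A methyl group sits on S2, which is a stereocentre as drawn and carries O7 as a doubly bonded oxygen. C1 is the carbon of another methyl group, the one on S9, and H1 is one of its three hydrogens. O7 carries no hydrogen on this side. The right side holds two molecules. One of them, `[CH2:1]=[S:9]`, is thioformaldehyde, built from S9 and from C1 with its two remaining hydrogens. The other, `C[S:2][OH:7]`, is methanesulfenic acid, built from the methyl group, S2, O7 and H1, with O7 now a hydroxyl oxygen. S2 is no stereocentre on this side. C1-S9 rises to a double bond. S2-O7 drops to a single bond.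

Both reaction energies are differences between the separate, relaxed molecules of the two sides, product side less reactant side; in this class one molecule becomes two; geometries, harmonic frequencies and energies are all computed at B3LYP-D3(BJ)/def2-SVP in the gas phase. The correction of this step is -2.8 kcal/mol: its reaction energy is 21.3 kcal/mol in electronic energy and 18.5 kcal/mol with zero-point energy. Every vibration keeps some energy even at absolute zero, its zero-point energy; where one molecule splits, some of its vibrations turn into translation and rotation of the two parts, which takes from the product side's zero-point energy. Leaving the class aside and counting all 8,144 computed steps in which one molecule becomes two, none larger than 24 non-hydrogen atoms, the corrections have their median at -3.8 kcal/mol; -5.0 kcal/mol to -2.4 kcal/mol holds four in five; for any such step of a class not counted here: take 3.8 kcal/mol off its electronic reaction energy; margin 1.4 kcal/mol. Counting this class alone, 83 steps give a median correction of -2.5 kcal/mol, four in five between -2.8 kcal/mol and -2.0 kcal/mol; the step told here stands at the lower end of that range. The reaction energy with zero-point energy of a further step of this class is estimated by its electronic reaction energy less 2.5 kcal/mol, the margin being 0.5 kcal/mol (how far that range reaches from its median); what the margin covers is the correction's spread, not the error of a reaction energy. This step by the coarser rule: 17.5 kcal/mol, against 18.5 kcal/mol from the calculation, a gap of 1.0 kcal/mol, inside that rule's margin of 1.4 kcal/mol. The class's rule yields 21.3 kcal/mol less 2.5 kcal/mol, that is 18.8 kcal/mol, and leaves 0.3 kcal/mol to the computed 18.5 kcal/mol: inside the class's margin of 0.5 kcal/mol; the nearer estimate is the class's.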